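Labels first. The step as drawn: `C/[C:8](C(=O)C(F)(F)F)=[S+:4]\[O-:3].CC(=O)[C:1]#[CH:6]>>CC(=O)[C:1]1=[CH:6][C@@:8](C)(C(=O)C(F)(F)F)[S:4][O:3]1`. C8 of the sulfine carries a methyl group and a trifluoroacetyl group and is double-bonded to S4, which bears the formal positive charge; O3 on S4 bears the formal negative charge. C1 of the alkyne carries an acetyl group, and C6 is its terminal carbon, with one hydrogen. In the product C8-C6 and O3-C1 are new bonds, C8-S4 drops to a single bond, and C1-C6 drops from a triple to a double bond. The acetyl group stays on C1, and the methyl and trifluoroacetyl groups stay on C8. The product holds a ring of five atoms.

As drawn, from left to right, this step is a 1,3-dipolar cycloaddition of a sulfine (a thiocarbonyl oxide) to an alkyne. This sulfine has two forms, and this step starts from the one with the larger group on carbon across from the oxygen; its barrier and reaction energy count from that form alone.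

What is the barrier of this step? Which kind of energy does a given number belong to, and from which starting point is it counted? The setting, unless another is named: electronic energy, ωB97M-V/def2-TZVP//B3LYP-D3(BJ)/def2-SVP, the gas phase, with a barrier measured from the separated molecules. On that footing the step has a 22.2 kcal/mol barrier at ωB97M-V/def2-TZVP//B3LYP-D3(BJ)/def2-SVP in the gas phase, in electronic energy, above the separated molecules.

Now up the ladder of kinds of energy. The next rung gives the step a 23.2 kcal/mol barrier at ωB97M-V/def2-TZVP//B3LYP-D3(BJ)/def2-SVP in the gas phase, in electronic energy with zero-point energy, above the separated molecules. At B3LYP-D3(BJ)/def2-SVP in the gas phase, electronic energy with zero-point energy in place of electronic energy moves the barrier, counted from the separated molecules, by 1.0 kcal/mol: the two values count as about the same. Enthalpy comes next, and the step shows a 22.6 kcal/mol barrier at ωB97M-V/def2-TZVP//B3LYP-D3(BJ)/def2-SVP in the gas phase, in enthalpy, above the separated molecules. At B3LYP-D3(BJ)/def2-SVP in the gas phase, enthalpy in place of electronic energy moves the barrier, counted from the separated molecules, by 0.4 kcal/mol: the two values count as about the same. Then free energy, where the step shows a 37.0 kcal/mol barrier at ωB97M-V/def2-TZVP//B3LYP-D3(BJ)/def2-SVP in the gas phase, in free energy (harmonic, 1 atm), above the separated molecules. At B3LYP-D3(BJ)/def2-SVP in the gas phase, free energy (harmonic, 1 atm) in place of electronic energy raises the barrier, counted from the separated molecules, by 14.8 kcal/mol.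

The treatment of low modes after Grimme gives each vibration an entropy between that of a harmonic oscillator and that of a free rotor, closer to the rotor the softer the vibration, while zero-point energy and enthalpy stay harmonic. With that treatment the step shows a 37.4 kcal/mol barrier at ωB97M-V/def2-TZVP//B3LYP-D3(BJ)/def2-SVP in the gas phase, in free energy (low modes after Grimme, 1 atm), above the separated molecules.

Next, the standard state. The harmonic treatment gives a 35.1 kcal/mol barrier at ωB97M-V/def2-TZVP//B3LYP-D3(BJ)/def2-SVP in the gas phase, in free energy (harmonic, 1 M), above the separated molecules. The treatment after Grimme gives a 35.5 kcal/mol barrier at ωB97M-V/def2-TZVP//B3LYP-D3(BJ)/def2-SVP in the gas phase, in free energy (low modes after Grimme, 1 M), above the separated molecules.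

From where is the barrier counted? Up to here the zero has been the separated molecules. The two partners also form a complex, and from that complex the step has a 27.3 kcal/mol barrier at ωB97M-V/def2-TZVP//B3LYP-D3(BJ)/def2-SVP in the gas phase, in electronic energy, above the complex of the two partners. In free energy the same count gives a 30.9 kcal/mol barrier at ωB97M-V/def2-TZVP//B3LYP-D3(BJ)/def2-SVP in the gas phase, in free energy (harmonic, 1 M), above the complex of the two partners. How far apart do the two zeros lie? Counted from the complex of the two partners the barrier in electronic energy at B3LYP-D3(BJ)/def2-SVP in the gas phase is 7.7 kcal/mol higher than counted from the separated molecules. The depth of the complex is no sharp number here: in a double-zeta basis close partners borrow each other's basis functions, and that lowers both the complex and the transition state by a few kcal/mol against the separated molecules.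

Where does the step lead? To the ring drawn above. The step has a reaction energy of -46.1 kcal/mol at ωB97M-V/def2-TZVP//B3LYP-D3(BJ)/def2-SVP in the gas phase, in electronic energy, between the minima at the two ends of the path. The calculation also shows a reaction energy of -53.4 kcal/mol at B3LYP-D3(BJ)/def2-SVP in the gas phase, in electronic energy, between the minima at the two ends of the path.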